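The question: which bonds change in the step `CCC/[C:6](C)=[S+:8]/[O-:4].CC(C)[C:5]#[CH:3]>>CCC[C@@:6]1(C)[S:8][O:4][CH:3]=[C:5]1C(C)C`, and what is its barrier? The step drawn here, read from left to right, is a 1,3-dipolar cycloaddition of a sulfine (a thiocarbonyl oxide) to an alkyne. In the sulfine, C6 carries a methyl group and a propyl group and no hydrogen. Its neighbour S8 carries the formal positive charge, and O4, bound to S8, carries the formal negative charge. In the alkyne, C5 carries an isopropyl group, and C3, at the end of the chain, carries one hydrogen.

The sulfine is a chain of three atoms, C6, S8 and O4, with a carbon-sulfur double bond at one end and the charged oxygen at the other. The alkyne contributes two carbons joined by the triple bond C5-C3. The ends of the chain meet the two alkyne carbons: C6 bonds to C5, the carbon with the isopropyl group, and O4 bonds to C3, the carbon with the hydrogen. Two bonds form, C6-C5 and O4-C3. C6-S8 drops to a single bond. C5-C3, a triple bond as drawn in the alkyne, is a double bond as drawn in the product. S8-O4 is drawn as a single bond on both sides. At the saddle point the reacting atoms form a ring of five atoms.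

The product is a neutral five-membered ring holding one sulfur, one oxygen and three carbons. C6 now bears four different substituents, the methyl group, the propyl group, S8 and C5, and is a stereocentre with the configuration drawn. S8 and O4 carry no formal charge.

The geometries come from B3LYP-D3(BJ)/def2-SVP; the barriers, electronic energies in the gas phase, count from the separated molecules. The barrier of this step: 26.9 kcal/mol at M06-2X/def2-TZVP; 26.1 kcal/mol at ωB97M-V/def2-TZVP; the move, -0.8 kcal/mol. For that change the class's median is -0.5 kcal/mol over 511 steps computed alike; eight of ten lie between -1.1 kcal/mol and +0.2 kcal/mol; this step lies inside that span. The class's median move, -0.5 kcal/mol, is small: what counts on a next step of this class computed alike is the allowance: the barrier at M06-2X/def2-TZVP with the median added came within 0.7 kcal/mol of the barrier at ωB97M-V/def2-TZVP in eight of ten or more of these steps. This step's own sum, 26.4 kcal/mol, misses its barrier at ωB97M-V/def2-TZVP by 0.3 kcal/mol: within the allowance.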